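`CCOc1cccc([C:8]#[N+:5][S-:2])c1.C[CH:6]=[CH2:7]`

Two bonds to make, C8-C7 and S2-C6, in this step: `CCOc1cccc([C:8]#[N+:5][S-:2])c1.C[CH:6]=[CH2:7]>>CCOc1cccc([C:8]2=[N:5][S:2][C@H:6](C)[CH2:7]2)c1`. The step drawn here, read from left to right, is a 1,3-dipolar cycloaddition of a nitrile sulfide to an alkene.

I take the drawn changes one by one. C7-C6 drops to a single bond. C8-N5 goes from triple to double as drawn. N5 and S2 stay joined, and the drawing shows no bond lost outright.

Now the partners. In `CCOc1cccc([C:8]#[N+:5][S-:2])c1` the chain runs C8, N5, S2. C8 carries the benzene ring, and the ethoxy group stands meta to it on that ring. N5 bears the formal plus charge and S2 the formal minus. S2 has one neighbour here, N5. In `C[CH:6]=[CH2:7]` C6 carries the methyl group and C7 is the methylene end.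

I pair the ends. C8 takes C7. S2 takes C6. That closes a ring, and I count its atoms in the drawing of the product.

The product `CCOc1cccc([C:8]2=[N:5][S:2][C@H:6](C)[CH2:7]2)c1` has a five-membered ring. I walk round it by label: C8, N5, S2, C6, C7, and back to C8. S2 now has two neighbours, N5 and C6. C6 keeps its methyl group and is a stereocentre as drawn. C7 is a ring methylene between C6 and C8. The benzene ring stays on C8.

That settles the structures. I fix my terms before any number. What follows is electronic energy at B3LYP-D3(BJ)/def2-SVP in the gas phase wherever nothing else is named, with each barrier counted from the complex of the two partners. The charges are IAO charges and the bond orders are of Wiberg's kind, in the IAO basis.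

I look at two atom pairs, C8 with C7 and S2 with C6. 2% into the stretch of the path in which the bonds change, the electronic energy at B3LYP-D3(BJ)/def2-SVP in the gas phase stands at 8.2 kcal/mol above the complex of the two partners; C8-C7 is 2.67 Å long (bond order 0.05), S2-C6 is 3.07 Å long (0.06).

Where does the transition state lie? The transition state comes at 35% of the stretch of the path in which the bonds change. Judged by how far the bond changes have come, the transition state is early.

How high is that saddle point? The calculation gives a barrier of 13.2 kcal/mol in electronic energy above the complex of the two partners at B3LYP-D3(BJ)/def2-SVP in the gas phase. Beside it stands a barrier of 16.2 kcal/mol in electronic energy above the complex of the two partners at ωB97M-V/def2-TZVP//B3LYP-D3(BJ)/def2-SVP in the gas phase. The path has a single stage.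

I go past the saddle point and return to the same pairs, C8 with C7 and S2 with C6. 50% into the stretch of the path in which the bonds change, the electronic energy at B3LYP-D3(BJ)/def2-SVP in the gas phase stands at 10.4 kcal/mol above the complex of the two partners; C8-C7 is 2.03 Å long (bond order 0.53), S2-C6 is 2.67 Å long (0.42). At 50% of that stretch the path is not yet at its end: the energy there lies 46.5 kcal/mol above the minimum at the product end of the path. The step as a whole comes out with a reaction energy of -36.1 kcal/mol in electronic energy between the minima at the two ends of the path at B3LYP-D3(BJ)/def2-SVP in the gas phase. With the geometries unchanged, a better level, ωB97M-V/def2-TZVP, gives this step a reaction energy of -45.2 kcal/mol.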